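Start with the ring of five reacting atoms at the saddle point, and read them off the reaction as drawn: `CC(C)/[CH:7]=[S+:4]/[O-:8].FC(F)(F)[C:1]#[C:6]C(F)(F)F>>CC(C)[C@@H:7]1[S:4][O:8][C:6](C(F)(F)F)=[C:1]1C(F)(F)F`. Which five atoms are they? C7, S4 and O8 come from one partner, C1 and C6 from the other.

Take the partner on the left. C7 carries an isopropyl group and one hydrogen, and it is doubly bonded to S4. S4 bears a formal positive charge, O8 bears a formal negative charge, and the two are joined by a single bond as drawn. So you have a chain of three atoms, with C7 at one end and O8 at the other.

What about the partner on the right? C1 and C6 are joined by a triple bond, and each carries a trifluoromethyl group. Each carbon bears the same group, so only one connectivity results, whichever carbon meets C7.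

What has to happen? The two ends of the chain reach the two carbons of the triple bond. C7-C1 forms, and O8-C6 forms. C7-S4 drops to a single bond. C1-C6 drops to a double bond.

What does the product look like? Follow its ring as drawn: C7, S4, O8, C6, C1 and back to C7, five atoms, with sulfur and oxygen side by side. The double bond between C6 and C1 lies in this ring, and each of its carbons keeps its trifluoromethyl group. The isopropyl group stays on C7, which is a stereocentre as drawn. S4 has two single bonds, one to C7 and one to O8, and the formal charges of the reactant are gone.

How high is the pass to this ring?

No structure was relaxed in a solvent: each number there rests on single points at the gas-phase geometries and is set against the gas phase; energies are electronic, at B3LYP-D3(BJ)/def2-SVP, the barrier counted from the complex of the two partners; 0.5 kcal/mol or less counts as about the same. The calculation finds a barrier of 10.9 kcal/mol in the gas phase for this step. In acetonitrile the conductor-like model raises the barrier by 0.2 kcal/mol and SMD lowers it by 0.1 kcal/mol: both count as about the same as in the gas phase. In toluene the conductor-like model raises the barrier by 0.1 kcal/mol and SMD leaves it unchanged to the tenth of a kcal/mol: both count as about the same as in the gas phase. Between the two solvents in the conductor-like model the barrier differs by 0.1 kcal/mol, which counts as about the same. The charges are IAO charges. The labelled atoms are, as drawn, C7, S4, O8, C6 and C1: at them C7-C1 and O8-C6 form, C7-S4 drops to a single bond and C1-C6 drops to a double bond. The labelled atoms bear 0.30 e less charge, whatever its sign, at the transition state than at the reactant end of the path. Of every 100 steps computed alike whose labelled atoms bear over 0.10 e less charge, signs aside, at the transition state, acetonitrile in the conductor-like model lowers the barrier in 31, leaves it about the same in 36 and raises it in 33: this step is one of the 36 with about the same barrier; in SMD acetonitrile leaves this step's barrier about the same.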